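The forecaster could see the drawn structures, the list of bonds that change, and the setting in which the numbers were to be obtained; no energy, length or bond order was available to it. The reactants are `CO[NH:3][N:5]=[CH2:1]` and `[CH2:7]=[CH2:9]`, and the single product is `CO/[N:3]=[N:5]\[CH2:1][CH2:9][CH3:7]`. As drawn, N3 carries H3 and a methoxy group and is bonded to N5, which is doubly bonded to the methylene carbon C1. Between the reactant and product pictures, C7-H3 forms, C1-C9 forms and N3-H3 breaks. The drawn structures also show that N3-N5 rises to a double bond, that C1-N5 drops to a single bond and that C9-C7 drops to a single bond. The reacting atoms N3, H3, C7, C9, C1 and N5 form a ring of six atoms at the transition state.

On the barrier, the forecaster reasoned that the hydrogen on an electronegative nitrogen should be released easily and that the carbon-nitrogen double bond should be polarisable. It reasoned that these features should make the step easier than an all-carbon analogue, while the plain alkene partner was thought to be a reluctant acceptor. The forecaster expected a considerable driving force, since a weak bond to hydrogen and a carbon-carbon pi bond would be exchanged for stronger bonds. On geometry, the forecaster expected the new carbon-carbon contact to be long at the saddle point. It expected the new bond from carbon to hydrogen to be roughly midway in its formation. Weighing the driving force, the forecaster judged that the transition state should be neither reactant-like nor product-like and would be central.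

The RGD1 data set reports no path followed from this saddle point at a DFT level; it assigned the saddle point to this reaction with a trained classifier. The saddle point and the energies are the set's: electronic energies at B3LYP-D3/TZVP in the gas phase, each side as the set optimised it, each molecule on its own. Ours, at B3LYP-D3(BJ)/def2-SVP on the set's geometries, are the bond orders (Wiberg, IAO basis) and the IAO charges.

The geometry of the six-atom ring is the place to begin. For the hydrogen being handed over, the optimised saddle point has C7-H3 at 1.39 Å at the transition state, with N3-H3 at 1.29 Å on the nitrogen side. On the acceptor side of that transfer, the forecast of 1.45 Å for C7-H3 is 0.06 Å longer than the calculated value and counts as a hit. The carbon-carbon contact that closes the ring appears as C1-C9 at 2.33 Å. The forecast of 2.20 Å for C1-C9 is 0.13 Å shorter than the calculated value and counts as a hit.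

Lengths alone do not say what share of each change is present at the saddle point, and the bond orders address that question. For the hydrogen transfer, N3-H3 has made 47% of its change in bond order, and C7-H3 has made 43% of its change in bond order. At the transition state, N3-H3 and C7-H3 are about equally far along. For the carbon-carbon bond, C1-C9 has made 35% of its change in bond order at the transition state. The three bonds that only change their order are found as N3-N5 with a bond order of 1.41, C1-N5 with a bond order of 1.55 and C9-C7 with a bond order of 1.50. Over the bonds that form and break, the three forming and breaking bonds have made 42% of their change in bond order on average. The same analysis yields a synchronicity of 0.92 at the transition state. As to where the saddle point lies between the two sides, the blind forecast that the transition state would be central holds: the saddle point is central.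

The energies remain. The data set's values correspond to a reaction energy of -37.1 kcal/mol. For the back reaction there is a reverse barrier above the product that comes to 62.4 kcal/mol. In the forward direction the calculation gives a 25.3 kcal/mol barrier above the separate reactants. For this quantity, the blind forecast of 27.0 kcal/mol for the barrier lies 1.7 kcal/mol over the calculated value and counts as a hit.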